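In `CCC[C:3]#[N+:4][S-:5]` a propyl chain stands on C3: the methylene end of that chain is bonded to C3, and C3 is joined by a triple bond to N4, which carries a formal positive charge. N4 is bonded to S5, which carries a formal negative charge and bears no other group; N4 bears nothing beyond C3 and S5. In `COC(=O)[C:8]#[C:9]C(F)(F)F` the reacting atoms are the two carbons of the triple bond, C8 and C9, and neither bears hydrogen. C8 carries a methyl ester group, bonded through its carbonyl carbon; C9 carries a trifluoromethyl group, with its three fluorine atoms on the carbon bonded to C9. The reaction as drawn is `CCC[C:3]#[N+:4][S-:5].COC(=O)[C:8]#[C:9]C(F)(F)F>>CCC[c:3]1[n:4][s:5][c:8](C(=O)OC)[c:9]1C(F)(F)F`. As drawn, from left to right, this step is a 1,3-dipolar cycloaddition of a nitrile sulfide to an alkyne.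

Two bonds form in this step. C3-C9 joins the propyl-bearing end of the three-atom unit C3, N4, S5 to the alkyne carbon that carries the trifluoromethyl group. S5-C8 joins the sulfur end of that unit to the alkyne carbon that carries the ester group. The product `CCC[c:3]1[n:4][s:5][c:8](C(=O)OC)[c:9]1C(F)(F)F` holds a five-membered ring, an isothiazole. Its ring atoms run C3, N4, S5, C8, C9 and back to C3. The nitrogen-sulfur bond stays in place, and no atom leaves either reactant. C3-N4 and C9-C8, each a triple bond as drawn in its reactant, stand as ring bonds in the product, and the computed order of each goes down. The formal charges on N4 and S5 are gone in the product as drawn. Around the ring, the propyl chain on C3 and the trifluoromethyl group on C9 now stand on adjacent carbons, and the ester group on C8 stands next to S5.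

How far a bond has come means the share that it has made of its change in Wiberg bond order between the path's two ends; energies are electronic, at B3LYP-D3(BJ)/def2-SVP, in the gas phase, counted from the complex of the two partners. This step's barrier is 10.9 kcal/mol and its reaction energy -74.5 kcal/mol. The saddle point has C3-C9 at 2.38 Å (bond order 0.20) and S5-C8 at 2.72 Å (bond order 0.21). 17%: so far, on the mean, the two forming bonds have come at the saddle point; over 205 steps of the class, computed alike, the median is 18%, and the middle eight tenths run from 16% to 20%: this step lies at the lower edge of that span, within a point of its end. Cut in two at their median reaction energy, -75.4 kcal/mol, these steps part so: the more downhill half has its saddle points at a median of 17%, the other half at 19%: in this class the bonds have come less far at the saddle points of the more downhill steps; this step is of the less downhill half. Taken class by class, 87 classes computed alike: the classes' saddle points lie at a median of 27% in the third with the most downhill median reaction energies (-107.9 kcal/mol to -31.5 kcal/mol), 39% in the middle third, 51% in the third at the uphill end (-9.5 kcal/mol to +39.7 kcal/mol); this step's class, at -75.4 kcal/mol, belongs to the first third; for related steps textbooks know this direction, the more downhill the earlier the saddle point, as the Hammond postulate. Eight of ten or more of the steps of this step's class keep within 2 points of its median; allow for as much on a next step of the class; less far the more downhill that next step is. This step's reaction energy is better taken from ωB97M-V/def2-TZVP, which on the same geometries gives -82.8 kcal/mol. At ωB97M-V/def2-TZVP the median reaction energy for this step's class would be about -83 kcal/mol in place of -75.4 kcal/mol.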